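`CC(C)O[C@H:9]1[CH:3]=[CH:2][CH:1]=[CH:8]1`

The isopropoxy group and the hydrogen H9 both sit on C9, the one saturated carbon of the five-membered ring, and the neighbouring ring carbon C8 carries one hydrogen of its own: `CC(C)O[C@H:9]1[CH:3]=[CH:2][CH:1]=[CH:8]1>>CC(C)O[C:9]1=[CH:3][CH:2]=[CH:1][CH2:8]1`. As drawn, from left to right, this step is a [1,5]-sigmatropic hydrogen shift. The reactant `CC(C)O[CH:9]1[CH:3]=[CH:2][CH:1]=[CH:8]1` is a cyclopentadiene with a single substituent, the isopropoxy group, joined through its oxygen to C9. Besides that oxygen and H9, C9 is bonded to two ring carbons, C3 and C8. The ring runs from C9 through C3, C2, C1 and C8 and back to C9. It holds two double bonds, C3-C2 and C1-C8, linked by the single bond C2-C1, and each double bond has one end bonded to C9. Read without labels, C3 and C8 are equivalent positions, as are C2 and C1; the label C8 marks the side that receives H9 in this step. The hydrogen passes between two ring atoms that are directly bonded to each other: H9-C9 breaks and H9-C8 forms. In the same step, C1-C8 drops to a single bond, C3-C2 drops to a single bond, C9-C3 rises to a double bond and C2-C1 rises to a double bond. The oxygen and the isopropyl group keep all their bonds, and every ring atom keeps its two ring neighbours. In the product `CC(C)O[C:9]1=[CH:3][CH:2]=[CH:1][CH2:8]1`, C8 is a methylene carbon, and C9 bears the oxygen and no hydrogen. Barriers from the reactant at its lowest located minimum, in electronic energy, in the gas phase, on geometries optimised at B3LYP-D3(BJ)/def2-SVP. From M06-2X/def2-TZVP to ωB97M-V/def2-TZVP this step's barrier goes from 20.6 kcal/mol to 21.9 kcal/mol: by +1.3 kcal/mol. Its class, 502 steps computed alike, has a median of +0.2 kcal/mol for that change, with eight of ten from -0.4 kcal/mol to +1.0 kcal/mol: this step lies over the upper end of that span. The class's median move, +0.2 kcal/mol, is small: what counts on a next step of this class computed alike is the allowance: the barrier at M06-2X/def2-TZVP with the median added came within 0.8 kcal/mol of the barrier at ωB97M-V/def2-TZVP in eight of ten or more of these steps. Tried on this step: 20.8 kcal/mol expected, 21.9 kcal/mol found at ωB97M-V/def2-TZVP: off by 1.1 kcal/mol, outside the allowance.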